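`CC(=O)[C:4]1=[CH:9][C@@H:8]2[C:7](=O)[O:5][C@@:6]1(c1ccccc1)[CH:3]=[CH:2]2`

Notes on losing the lactone bridge. What's drawn: C6 carries the phenyl group and is bonded to C4, which carries the acetyl group. C6 is also bonded to O5 and C3. O5 belongs to the lactone, whose carbonyl carbon is C7. C7 is joined to the bridgehead C8, which carries one hydrogen and is bonded to C9 and C2.

The reaction as drawn: `CC(=O)[C:4]1=[CH:9][C@@H:8]2[C:7](=O)[O:5][C@@:6]1(c1ccccc1)[CH:3]=[CH:2]2>>O=[C:7]=[O:5].CC(=O)[c:4]1[c:6](-c2ccccc2)[cH:3][cH:2][cH:8][cH:9]1`.

The step drawn here, read from left to right, is a retro-Diels-Alder loss of carbon dioxide from the bicyclic adduct of a 2-pyrone and an alkyne.

C8-C7 and C6-O5 break, and no new bond forms as drawn. C7 and O5 leave as carbon dioxide. The ring of C2, C3, C6, C4, C9 and C8 ends up as a benzene ring with the acetyl group on C4 and the phenyl group on C6.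

From the structures one would expect a strongly downhill step, with an aromatic ring and carbon dioxide as the reward. The forecaster reasoned that such a step should have an early transition state, with the two bonds only partly stretched. The forecaster argued that C6-O5 should run ahead of C8-C7. Loosening C6-O5 should put positive character on C6, where the phenyl ring and the diene could stabilise it. The oxygen end would be buffered by the lactone carbonyl as a carboxylate-like fragment. C8 was thought to carry positive charge poorly, being a secondary bridgehead with the acetyl group on the far side. The forecaster judged the carbon-oxygen bond weaker than the carbon-carbon bond. It pictured one concerted stage through one transition state, with no discrete intermediate. The phenyl group on C6 should make the path asynchronous without splitting it in two. The forecaster reasoned that the aromatic product and the quaternary benzylic C6 should lower the cost of the step.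

Note to self: energies are given in electronic energy at B3LYP-D3(BJ)/def2-SVP in the gas phase, unless something else is named, and a barrier is counted from the minimum at the reactant end of the path, and bond orders are Wiberg bond orders in the IAO basis.

Watch C6-O5 and C8-C7 on the path: 2% into the stretch of the path in which the bonds change, the electronic energy at B3LYP-D3(BJ)/def2-SVP in the gas phase stands at 3.6 kcal/mol above the minimum at the reactant end of the path; C8-C7 is 1.56 Å long (bond order 0.87), C6-O5 is 1.60 Å long (0.79).

Where does the transition state lie? The transition state comes at 33% of the stretch of the path in which the bonds change. The blind forecast that the transition state would be early holds: the two breaking bonds have made 35% of their change in bond order at the transition state, on average: by that measure (under 40% early, over 60% late) it is early; where it lies on the way, in per cent of the stretch, is another measure.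

Do C6-O5 and C8-C7 change together or one after the other? The blind forecast that C6-O5 would change before C8-C7 along the path holds: along the path C8-C7 lags behind C6-O5. In numbers, C6-O5 reaches half of its change at 35% of the stretch of the path in which the bonds change, and C8-C7 reaches half of its change at 53% of that stretch. As for the shape of the path, the blind forecast that the path would run in one stage holds: the path has a single stage.

For the climb, the calculation gives a barrier in electronic energy above the minimum at the reactant end of the path at ωB97M-V/def2-TZVP//B3LYP-D3(BJ)/def2-SVP in the gas phase that comes to 15.3 kcal/mol. Beside it stands a barrier in electronic energy above the minimum at the reactant end of the path at B3LYP-D3(BJ)/def2-SVP in the gas phase that comes to 10.5 kcal/mol. On the height, the blind forecast of 27.0 kcal/mol for the barrier in electronic energy above the minimum at the reactant end of the path at B3LYP-D3(BJ)/def2-SVP in the gas phase came out 16.5 kcal/mol too high.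

Then C8-C7 and C6-O5 once more: 76% into the stretch of the path in which the bonds change, the electronic energy at B3LYP-D3(BJ)/def2-SVP in the gas phase stands at 9.3 kcal/mol below the minimum at the reactant end of the path; C8-C7 is 2.14 Å long (bond order 0.20), C6-O5 is 2.24 Å long (0.07).

At 76% of that stretch the path is not yet at its end: the energy there lies 44.0 kcal/mol above the minimum at the product end of the path. The step carries a reaction energy in electronic energy between the minima at the two ends of the path at B3LYP-D3(BJ)/def2-SVP in the gas phase that comes to -53.3 kcal/mol.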